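Look at the two drawn reactants, `C[C:5](=[CH2:7])[CH3:3]` and `C[C:1](C#N)=[CH2:8]`, and ask what sits on the reacting atoms. In the hydrocarbon, C5 carries a methyl group, the methylene end C7 through a double bond, and the carbon C3, one of whose hydrogens is H3. In the nitrile, C1 carries a methyl group and a cyano group and is doubly bonded to the methylene end C8. The product is one molecule, `C[C:1](C#N)([CH3:8])[CH2:7][C:5](C)=[CH2:3]`.

Which bonds have to change? Set reactant and product side by side. C7-C1 forms and C8-H3 forms, while C3-H3 breaks. Around them the double bonds are redrawn: C5-C3 rises to a double bond, C5-C7 drops to a single bond, and C1-C8 drops to a single bond. Count the atoms involved, C1, C8, H3, C3, C5 and C7, and you have the ring of six atoms that the reacting atoms form at the transition state.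

That leaves you with questions which the drawing cannot answer. Where does H3 stand between its two carbons at the saddle point? What is the separation of C7 and C1 there? And does the saddle point look like the reactants or like the product?

Bond orders (Wiberg, IAO basis) and IAO charges are ours, at B3LYP-D3(BJ)/def2-SVP on the geometries of the RGD1 data set. The saddle point and the energies are that set's own: electronic energies at B3LYP-D3/TZVP in the gas phase, each side as the set optimised it, each molecule on its own. The set assigned the saddle point to this reaction with a trained classifier, and it reports no path followed from it at a DFT level.

Take the distances as your entry. The optimised saddle point has C8-H3 at 1.34 Å and C7-C1 at 2.34 Å and C3-H3 at 1.43 Å at the transition state. How do the two bonds to the hydrogen compare in their change? Here C3-H3 has made 57% of its change in bond order, and C8-H3 has made 53% of its change in bond order; the verdict on the pair is that at the transition state, C3-H3 and C8-H3 are about equally far along.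

And the carbon-carbon bond? For this one, C7-C1 has made 35% of its change in bond order at the transition state. In bond orders, the bond order of C8-H3 at the transition state, 0.51, is larger than that of C7-C1, 0.33.

What of the three bonds that only change their order? The calculation finds C5-C3 with a bond order of 1.34 at the transition state, C5-C7 with a bond order of 1.52 and C1-C8 with a bond order of 1.33.

Now you can place the saddle point as a whole. Over the bonds that are made and broken, on average the three forming and breaking bonds stand at 48% of their change in bond order, and the saddle point is central.

Only now ask about the energies. How high is the climb? The computed answer is a 32.1 kcal/mol barrier above the separate reactants. How do the two sides compare? They stand apart by a reaction energy of -18.5 kcal/mol. And the way back, which has to break the carbon-carbon bond again and return the hydrogen? For the back reaction you find a 50.6 kcal/mol reverse barrier above the product.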